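Look at the structures with me, with nothing else to go on. The forecaster thought at once of a swap of two sigma bonds across four centres. You can read that swap off the drawing yourself. The reactant is `C[C:9](=O)[C:7](=O)C[C:8](=O)[NH2:5]`, an open chain carrying an acetyl group, a ketone carbon, a methylene group and a primary amide. On the product side stand `O=[C:7]1C[C:8]1=O` and `C[C:9](=O)[NH2:5]`. C7-C9 breaks and C8-N5 breaks. C7-C8 forms, and that closes a three-membered ring holding two carbonyl carbons. C9-N5 forms, and the nitrogen ends up on the acetyl carbon. At the saddle point the reacting atoms make a ring of four atoms.

How high would you put the barrier? The forecaster reasoned that both breaking bonds are strong ones at carbonyl carbons. It thought the amide carbon-nitrogen bond would be the stronger for its link to the carbonyl oxygen. It expected no help from a lone pair that could ease the exchange by much. The small ring with two neighbouring carbonyl groups was expected to be costly, and the new amide should repay only part of that cost. From this the forecaster concluded that the barrier should be very high, of the kind seen for forbidden four-centre exchanges.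

Where on the path would the saddle point lie? The forecaster argued that a step so costly in energy should have a transition state that looks like the products. The breaking bonds should then be stretched a long way. For C7-C9 the forecaster pictured a carbon-carbon bond cleaved late and therefore long. For C8-N5 it expected a somewhat shorter distance, since the nitrogen lone pair was thought to assist by attacking C9.

Now to the calculation, geometry before energy. What happens to the carbon-carbon bond between the acetyl group and the ketone? The optimised path begins with a C7-C9 distance of 1.55 Å at the reactant end of the path, and the saddle point has a C7-C9 distance of 2.30 Å at the transition state. The forecast of 2.15 Å for C7-C9 is 0.15 Å shorter than the calculated value and counts as a hit.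

And the amide bond? Here you start from a C8-N5 distance of 1.36 Å at the reactant end of the path and arrive at a C8-N5 distance of 1.58 Å at the transition state. On this second distance, the forecast of 1.95 Å for C8-N5 is 0.37 Å longer than the calculated value.

The two forming bonds complete the four-membered arrangement. The computed saddle point shows a C7-C8 distance of 1.72 Å and a C9-N5 distance of 1.54 Å. It carries a single imaginary frequency of 455i cm-1. Which stretches move in that mode? C7-C9 makes up 41% of the stretching of the four forming and breaking bonds in the imaginary mode, and C7-C8 makes up 40% of the stretching of the four forming and breaking bonds in the imaginary mode.

Lengths are one measure; bond orders are another. A word on definitions: the charges are IAO charges and the bond orders are of Wiberg's kind, in the IAO basis, at B3LYP-D3(BJ)/def2-SVP. For the two breaking bonds, the bond order of C8-N5 at the transition state, 0.72, is larger than that of C7-C9, 0.18. For the two forming bonds, the bond order of C7-C8 at the transition state, 0.55, is smaller than that of C9-N5, 0.79. How far has each bond come? C7-C9 has covered 80% of the way to its product bond order at the transition state, while C8-N5 has covered 42% of the way to its product bond order. Over the whole set, the four forming and breaking bonds have made 61% of their change in bond order on average. That brings you to the place of the saddle point on the path: the blind forecast that the transition state would be late holds: this is a late transition state.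

The energy remains. For the convention, energies are given in electronic energy at ωB97M-V/def2-TZVP//B3LYP-D3(BJ)/def2-SVP in the gas phase, unless something else is named, and a barrier is counted from the minimum at the reactant end of the path. Between the two ends the calculation finds a reaction energy of 57.3 kcal/mol in electronic energy between the minima at the two ends of the path at ωB97M-V/def2-TZVP//B3LYP-D3(BJ)/def2-SVP in the gas phase. The climb to the saddle point comes out as a 93.7 kcal/mol barrier in electronic energy above the minimum at the reactant end of the path at ωB97M-V/def2-TZVP//B3LYP-D3(BJ)/def2-SVP in the gas phase. How does that sit against the estimate made from the structures alone? The blind forecast of 80.0 kcal/mol for the barrier in electronic energy above the minimum at the reactant end of the path at ωB97M-V/def2-TZVP//B3LYP-D3(BJ)/def2-SVP in the gas phase lies 13.7 kcal/mol under the calculated value.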